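The forecaster thought of a ring coming apart on seeing `C[CH:11]1[CH2:2][CH:10]1[NH2:1].O=[C:5]=[NH:9]>>[H]/[N:1]=[CH:10]/[C:11](C)=[CH2:2].O=[CH:5][NH2:9]`. Partner A is `C[CH:11]1[CH2:2][CH:10]1[NH2:1]`, which bears N1, C2, H1, H11, C10 and C11, and partner B is `[NH:9]=[C:5]=O`, which bears C5 and N9. I read the drawn atoms before anything else. C10, C2 and C11 make up the three-membered ring of partner A. C11 bears the methyl group and H11. C10 bears N1, and N1 bears H1. In partner B, C5 sits between N9 and the oxygen. I count the changes now. Two bonds must form: C5-H11 and N9-H1. Three must break: C11-H11, C10-C2 and N1-H1. C11-C2 rises to a double bond. C10-N1 rises to a double bond as well. N9-C5 drops to a single bond.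

Now I follow the forecaster's line. The forecaster expected the opening of the ring and the new double bonds to supply the driving force. It reasoned that the lone pair on N1 should push electrons toward C10 and assist the cleavage. The forecaster pictured the two hydrogen transfers reinforcing each other in a cycle. It reasoned that breaking C10-C2 and C11-H11 in one step would still demand a barrier above those of simple pericyclic steps. The forecaster expected C10-C2 to be stretched at the transition state and still present. C5-H11 should be partway formed there, with H11 somewhere between C11 and C5. The forecaster reasoned that a strongly exothermic fragmentation should avoid a late transition state, and it concluded that the transition state would be central.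

That is the forecast. I go to the calculation, and I begin with the frontier orbitals. The HOMO of partner A at -6.0 eV at B3LYP-D3(BJ)/def2-SVP faces the LUMO of partner B at 0.1 eV at B3LYP-D3(BJ)/def2-SVP. The other pairing sets the HOMO of partner B at -8.3 eV at B3LYP-D3(BJ)/def2-SVP against the LUMO of partner A at 1.7 eV at B3LYP-D3(BJ)/def2-SVP. The gap from the HOMO of partner B to the LUMO of partner A at B3LYP-D3(BJ)/def2-SVP, 10.0 eV, is larger than the gap from the HOMO of partner A to the LUMO of partner B at B3LYP-D3(BJ)/def2-SVP, 6.1 eV.

How high is the climb? What follows is electronic energy at ωB97M-V/def2-TZVP on geometries from B3LYP-D3(BJ)/def2-SVP in the gas phase wherever nothing else is named, with each barrier counted from the complex of the two partners. The calculation gives a barrier of 68.3 kcal/mol in electronic energy above the complex of the two partners at ωB97M-V/def2-TZVP//B3LYP-D3(BJ)/def2-SVP in the gas phase. The blind forecast of 38.0 kcal/mol for the barrier in electronic energy above the complex of the two partners at ωB97M-V/def2-TZVP//B3LYP-D3(BJ)/def2-SVP in the gas phase was 30.3 kcal/mol too low.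

Where does the path end? Next comes a reaction energy in electronic energy between the minima at the two ends of the path at ωB97M-V/def2-TZVP//B3LYP-D3(BJ)/def2-SVP in the gas phase that comes to -5.2 kcal/mol. The path runs in one stage.

Now the geometry of the saddle point. I take the new bond to C5 and start from the finished product, with C5-H11 at 1.12 Å at the product end of the path. In the optimised structure of the saddle point I read C5-H11 at 1.38 Å at the transition state. The forecast of 1.40 Å for C5-H11 was 0.02 Å too long, which counts as a hit.

The ring bond is next. I start from C10-C2 at 1.52 Å at the reactant end of the path and arrive at C10-C2 at 2.16 Å at the transition state. The forecast of 2.05 Å for C10-C2 was 0.11 Å too short, which counts as a hit.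

Three other lengths finish the geometry, with C11-H11 at 1.32 Å, N9-H1 at 1.69 Å and N1-H1 at 1.07 Å.

How much charge has moved, and how far has each bond come? By bond order is meant the Wiberg bond order in the IAO basis, by charge the IAO charge, at B3LYP-D3(BJ)/def2-SVP. I settle the charge at once: partner A has given up 0.37 e of charge at the transition state. I note a C10-N1 bond order of 1.51 at the transition state, and beside it a C11-C2 bond order of 1.27 and an N9-C5 bond order of 1.61. I go through the progress bond by bond. C10-C2 stands at 67% of its change in bond order, and C11-H11 stands at 48% of its change in bond order. C5-H11 stands at 45% of its change in bond order, while N9-H1 stands at 20% of its change in bond order. N1-H1 stands at 23% of its change in bond order. Along the path N9-H1 lags behind C5-H11. Along the path N1-H1 and N9-H1 change together. One figure remains: the several forming and breaking bonds have made 41% of their change in bond order on average at the transition state. The blind forecast that the transition state would be central holds: this is a central transition state.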